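`COC(=O)C[n:9]1[n:4][c:5](C)[o:3][c:8]1=O>>COC(=O)C[N-:9][N+:4]#[C:5]C.O=[C:8]=[O:3]`

`C[c:5]1[n:4][n:9](Cc2ccccc2)[c:8](=O)[o:3]1>>C[C:5]#[N+:4][N-:9]Cc1ccccc1.O=[C:8]=[O:3]`

The two reactions shown share their class: either one, taken from left to right as drawn, is a loss of carbon dioxide from a 1,3,4-oxadiazol-2(3H)-one to a nitrile imine.

One group separates the two reactions, the group on N9: the (methoxycarbonyl)methyl member has a methylene there that carries a methyl ester, and the benzyl member has a methylene that carries a phenyl ring. On the left-hand side of each reaction stands one molecule, a ring of five atoms with two adjacent nitrogens, one oxygen and two carbons. The ring runs N9, N4, C5, O3, C8 and back to N9, with a methyl group on C5 and a carbonyl oxygen on C8. On the right-hand side stand two molecules: the nitrile imine, an open chain in which C5 is joined to N4 and N4 to N9, and carbon dioxide, built from C8, O3 and the carbonyl oxygen. The ring bonds C5-O3 and N9-C8 are gone on the right-hand side. C5-N4, a double bond on the left, rises to a triple bond; C8-O3, a single bond on the left, rises to a double bond. On the right, N4 carries a positive formal charge and N9 a negative one. In both members the changed group sits on N9, one end of the broken N9-C8 bond, as a ring substituent on the left-hand side and on the negatively charged end of the chain on the right-hand side.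

Reactants and products keep the structures optimised at B3LYP-D3(BJ)/def2-SVP, at whichever level their energy is computed; the four reaction energies are electronic energies, computed for the gas phase; a difference of 1.0 kcal/mol or less is too close to call; above that, the lower reaction energy is the more negative or less positive one; either member's reaction energy is a difference between the separate, relaxed molecules of the two sides: right-hand side less left-hand side.

At B3LYP-D3(BJ)/def2-SVP the (methoxycarbonyl)methyl member shows a reaction energy of 48.3 kcal/mol, the benzyl member one of 49.9 kcal/mol, so that the (methoxycarbonyl)methyl member lies 1.6 kcal/mol lower.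

The (methoxycarbonyl)methyl member has a reaction energy of 52.2 kcal/mol at ωB97M-V/def2-TZVP, the benzyl member one of 53.5 kcal/mol; the (methoxycarbonyl)methyl member's reaction energy is the lower of the two, by 1.3 kcal/mol.

Subtracting the (methoxycarbonyl)methyl member's reaction energy from the benzyl member's gives the energy of a formal exchange: the benzyl member's reaction forwards, the (methoxycarbonyl)methyl member's backwards.

From B3LYP-D3(BJ)/def2-SVP to ωB97M-V/def2-TZVP, +3.9 kcal/mol is the shift of the (methoxycarbonyl)methyl member's reaction energy and +3.6 kcal/mol that of the benzyl member's; the difference was +1.6 kcal/mol and becomes +1.3 kcal/mol: a change of 0.3 kcal/mol.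

From 41 reactions of this class 86 pairs were formed and counted: a reaction energy shifts by 4.2 kcal/mol in the median, a difference by 0.2 kcal/mol (sizes only); eight in ten differences change by 0.6 kcal/mol at most; for the 49 pairs that can be ranked at B3LYP-D3(BJ)/def2-SVP, the ranking at ωB97M-V/def2-TZVP is the same in 49, reversed in none and too close to call in none; this pair is part of that count.

In the case of one more pair from this class, the difference at B3LYP-D3(BJ)/def2-SVP serves as the estimate at ωB97M-V/def2-TZVP, to within 0.6 kcal/mol eight times out of ten; of the 49 ranked pairs the ranking survives in 49; for a single reaction energy the median shift is 4.2 kcal/mol, two times the difference's 0.2 kcal/mol or more; the accuracy of either level is not what these counts test.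

Carried over unchanged, this pair's difference would be off by 0.3 kcal/mol, within the 0.6 kcal/mol allowed; at B3LYP-D3(BJ)/def2-SVP as at ωB97M-V/def2-TZVP, the lower reaction energy belongs to the (methoxycarbonyl)methyl member.

How often such an estimate holds was counted on some computed cases of the class; for further cases it may hold less often.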